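Two bonds have to be made and none broken in the step `Fc1c(F)c(F)c([C:9]#[N+:1][CH2-:5])c(F)c1F.COC(=O)[C:8]#[N:3]>>COC(=O)[C:8]1=[N:3][CH2:5][N:1]=[C:9]1c1c(F)c(F)c(F)c(F)c1F`: C9-C8 and C5-N3. Each joins an atom of one molecule to an atom of the other. The left side can be read atom by atom. In `[CH2-:5][N+:1]#[C:9]c1c(F)c(F)c(F)c(F)c1F`, C9 carries the pentafluorophenyl ring and is triply bonded to N1; N1 bears a formal positive charge and is singly bonded to C5, a methylene end with a formal negative charge. In `COC(=O)[C:8]#[N:3]`, C8 carries the methyl ester group and is triply bonded to N3. The chain C9, N1, C5 thus has two ends, and each of them meets one end of the cyano group: C9 meets C8, and C5 meets N3.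

On the right, `COC(=O)[C:8]1=[N:3][CH2:5][N:1]=[C:9]1c1c(F)c(F)c(F)c(F)c1F` contains a five-membered ring. Going round it, the atoms are C8, N3, C5, N1 and C9. C8-N3 and C9-N1 are drawn there as double bonds, where the left side has triple bonds, and C5-N1 is drawn as a single bond on both sides. C5 stands between the two nitrogen atoms N1 and N3, and the formal charges are gone. The ester group stays on C8 and the fluorinated ring stays on C9; the two hydrogen atoms stay on C5, and the five fluorine atoms stay on their ring. The step drawn here, read from left to right, is a 1,3-dipolar cycloaddition of a nitrile ylide to a cyano group.

What the drawing leaves open is a matter of distances and energies, and these come from the calculation. Throughout, the level is B3LYP-D3(BJ)/def2-SVP in the gas phase, the energies are given in electronic energy and a barrier is counted from the complex of the two partners, unless something else is named. Throughout, the bond orders are of Wiberg's kind, in the IAO basis and the charges are IAO charges. The path runs in one stage.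

The atoms to look at are the two pairs C9 and C8, and C5 and N3: 3% of the way along the stretch of the path in which the bonds change, the electronic energy at B3LYP-D3(BJ)/def2-SVP in the gas phase lies 3.7 kcal/mol above the complex of the two partners; C9-C8 measures 2.59 Å (bond order 0.07), C5-N3 measures 2.82 Å (0.06).

Where does the transition state lie on this path? 38% of the stretch of the path in which the bonds change lies before the transition state. How far have the forming bonds got there? The two forming bonds have made 23% of their change in bond order at the transition state, on average: by that measure (under 40% early, over 60% late) it is early; where it lies on the way, in per cent of the stretch, is another measure. How high does that transition state stand? The calculation gives a 7.3 kcal/mol barrier at B3LYP-D3(BJ)/def2-SVP in the gas phase, in electronic energy, above the complex of the two partners. Beside it stands a 7.9 kcal/mol barrier at ωB97M-V/def2-TZVP//B3LYP-D3(BJ)/def2-SVP in the gas phase, in electronic energy, above the complex of the two partners.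

What are the lengths of C9-C8 and C5-N3 beyond the transition state? 73% of the way along the stretch of the path in which the bonds change, the electronic energy at B3LYP-D3(BJ)/def2-SVP in the gas phase lies 13.0 kcal/mol below the complex of the two partners; C9-C8 measures 1.79 Å (bond order 0.76), C5-N3 measures 1.93 Å (0.70). From the point at 73% of that stretch the energy has 43.2 kcal/mol yet to fall to the minimum at the product end of the path. For the step as a whole, the calculation finds a -56.2 kcal/mol reaction energy at B3LYP-D3(BJ)/def2-SVP in the gas phase, in electronic energy, between the minima at the two ends of the path.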